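Let us begin with what stands on the board: `CC[N+:6](=[CH2:3])[O-:4].FC(F)[C:1]#[CH:9]>>CC[N:6]1[CH2:3][C:1](C(F)F)=[CH:9][O:4]1`. The partner `[CH2:3]=[N+:6]([O-:4])CC` has an ethyl group on N6, the methylene carbon C3 doubly bonded to N6, and the oxygen O4 on N6 as well. The alkyne `[CH:9]#[C:1]C(F)F` has the difluoromethyl group on C1, and C9 at the other end of the triple bond carries hydrogen. Now the second drawing: `CC[N+:6](=[CH2:3])[O-:4].Clc1cccc([C:1]#[CH:9])c1>>CC[N:6]1[CH2:3][C:1](c2cccc(Cl)c2)=[CH:9][O:4]1`. Here the 3-chlorophenyl group stands on C1 in that same place, and every other atom is as before. C3-C1 forms and O4-C9 forms, and a ring of five atoms closes through N6. The group we changed sits directly on an atom that gains a bond, and C9, the carbon of the other new bond, is its neighbour.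

What does that change do to the barrier? Does the group at C1 pull C3-C1 out of balance with O4-C9? What happens to the charge on C1? And where does each member end?

We fix our terms for the energies: read every energy as electronic energy at ωB97M-V/def2-TZVP on geometries from B3LYP-D3(BJ)/def2-SVP in the gas phase unless the sentence names something else, and every barrier as measured from the separated molecules. With that in place, we turn to the barrier itself. Going from the difluoromethyl member to the 3-chlorophenyl member raises the barrier in electronic energy above the separated molecules at ωB97M-V/def2-TZVP//B3LYP-D3(BJ)/def2-SVP in the gas phase by 4.5 kcal/mol, from 9.1 kcal/mol to 13.6 kcal/mol.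

Now we stand at each transition state, where the reacting atoms form a ring of five atoms. To talk about the progress of each bond, we fix a second term: by bond order is meant the Wiberg bond order in the IAO basis, by charge the IAO charge, at B3LYP-D3(BJ)/def2-SVP. We take the bond at the carbon carrying the group, C3-C1, and hold it against O4-C9. C3-C1 and O4-C9 are about equally far along at the transition state of the difluoromethyl member, and O4-C9 and C3-C1 are about equally far along at the transition state of the 3-chlorophenyl member. Along the path, the transition state is early in both members. Setting the two saddle points side by side, the two members are about the same in the share of its change in bond order that C3-C1 has made, the share of its change in bond order that O4-C9 has made, the charge on C3, the charge on O4 and the charge on C9, all at the transition state.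

That leaves C1 itself, the atom carrying the group. At this atom, the charge on C1 at the transition state of the 3-chlorophenyl member, -0.10 e, is more positive than that at the transition state of the difluoromethyl member, -0.15 e.

Where does the step end? Each path closes on its ring, `CCN1CC(C(F)F)=CO1` and `CCN1CC(c2cccc(Cl)c2)=CO1`. For these two products, the reaction energy in electronic energy between the separate, relaxed molecules of the two sides at ωB97M-V/def2-TZVP//B3LYP-D3(BJ)/def2-SVP in the gas phase for the 3-chlorophenyl member, -49.8 kcal/mol, is higher than that for the difluoromethyl member, -55.8 kcal/mol. To close, we set the two barriers side by side once again: the barrier in electronic energy above the separated molecules at B3LYP-D3(BJ)/def2-SVP in the gas phase for the difluoromethyl member, 3.5 kcal/mol, is lower than that for the 3-chlorophenyl member, 8.8 kcal/mol.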